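The forecaster's first thought on seeing `C[CH2:1][N:8](N)[CH2:6][O:9][N:7]=[CH2:2]` was about angle: it reasoned that a saturated carbon handed from one nitrogen to another inside a small ring could not reach the straight-line arrangement that a backside substitution would want. The forecaster concluded that the ethyl carbon would have to be exchanged at a bent angle, and that this should be costly.

What do the drawn structures say for themselves? In the reactant, C1 is the methylene carbon of the ethyl group on N8, and N8 also carries an amino group and the methylene carbon C6. C6 is bonded to O9, O9 to N7, and N7 is doubly bonded to the terminal carbon C2. On the product side stand two molecules, `N[N:8]=[CH2:6]` and `C[CH2:1][N+:7]([O-:9])=[CH2:2]`. Between the two pictures C1-N7 forms, C1-N8 breaks and C6-O9 breaks, while C6-N8 rises to a double bond. The reacting atoms C1, N8, C6, O9 and N7 make up a ring of five atoms at the transition state.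

What did the forecaster expect to ease the cost? It reasoned that the lone pair on N8, helped by the neighbouring amino group, could push the oxygen off C6. The forecaster thought that the charge separation this implies would find no stabilisation in the given medium, so the barrier was expected to stay very high.

Which lengths did it picture? The forecaster expected the carbon-oxygen bond to be stretched a great deal at the transition state. For the new carbon-nitrogen contact it expected a distance of the kind it thought usual for a substitution-like alkyl transfer under ring constraint.

And the look of the transition state? The forecaster reasoned that the oxygen would be largely detached and the new double bond of the hydrazone largely in place, and that the transition state should therefore be late.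

The RGD1 data set gives the saddle point and the energies: electronic energies at B3LYP-D3/TZVP in the gas phase, each side as the set optimised it, each molecule on its own. Ours, on the set's geometries, are the bond orders (Wiberg, IAO basis) and the IAO charges, at B3LYP-D3(BJ)/def2-SVP. The set assigned the saddle point to this reaction with a trained classifier, and it reports no path followed from it at a DFT level.

How long are the changing bonds at the saddle point? The optimised structure has C1-N7 measuring 2.45 Å at the transition state. On this forming contact: the forecast of 2.15 Å for C1-N7 was 0.30 Å too short. The bond from C1 to the nitrogen it leaves comes next, and C1-N8 at the transition state, 2.33 Å, is shorter than C1-N7, 2.45 Å. The third distance belongs to the oxygen: the geometry shows C6-O9 measuring 2.09 Å at the transition state. The forecast of 2.20 Å for C6-O9 was 0.11 Å too long, which counts as a hit.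

How much bonding remains in each? The Wiberg analysis finds a bond order of 0.25 for C1-N7, and the bond order of C1-N8 at the transition state, 0.31, and that of C6-O9, 0.30, are about the same. Two other bonds show a bond order of 1.61 for C6-N8 at the transition state and a bond order of 1.76 for C2-N7, which is drawn double on both sides.

How far has each bond come? Counted as shares, C1-N7 stands at 27% of its change in bond order, and C1-N8 stands at 68% of its change in bond order. For the bond to oxygen, C6-O9 stands at 67% of its change in bond order. Set against each other, C1-N8 and C6-O9 are about equally far along at the transition state, and at the transition state, C1-N7 is less advanced than C6-O9. Over all three, the three forming and breaking bonds have made 54% of their change in bond order on average at the transition state, and the analysis assigns a synchronicity of 0.75 at the transition state. As to where the saddle point stands between the two sides: the blind forecast that the transition state would be late does not hold: the transition state is central.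

How do the energies come out? For the two products the data set has a reaction energy that comes to 14.2 kcal/mol. The way back has a 60.2 kcal/mol reverse barrier above the separate products. In the forward direction the calculation gives a barrier above the reactant that comes to 74.4 kcal/mol. Regarding that height, the blind forecast of 70.0 kcal/mol for the barrier was 4.4 kcal/mol too low.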